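The question is which bonds change in the step `CC(/C=C/C(=C1\C(=O)NCC1=O)O)=C\[C@@H](C)[C@@H]1[C@H](C)[C@H:1]2C=C[C@@]3(CO3)[C@](O1)(C)O2.O=C1[N:5](C(=O)c2c1cccc2)[O:8]>>C(=C\C(O)=C1\C(CNC1=O)=O)/C(=C/[C@H]([C@@H]1[C@H](C)[C:1]2O[C@@](O1)(C)[C@@]1(OC1)C=C2)C)C.[N:5]1(C(c2ccccc2C1=O)=O)[OH:8]`, what the distances are at the transition state, and how high the barrier is. C1 carries H1 and three other neighbours: a ring oxygen, a carbon of the ring double bond, and a ring carbon bearing a methyl group. The ring oxygen on C1 is bonded to a carbon that bears a methyl group and a second oxygen. In the phthalimide oxyl, O8 has N5 as its one neighbour, and N5 stands between the two carbonyl groups. The drawing shows a hydrogen atom transfer to the phthalimide N-oxyl radical. The C1-H1 bond breaks and the H1-O8 bond forms. In the product, C1 carries no hydrogen and is drawn as a carbon radical, while O8 bears the former H1 as a hydroxyl group on N5.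

How long is C1-H1 in the substrate? The computation finds a C1-H1 separation of 1.09 Å in the path's first minimum. And how long are the two bonds to H1 at the saddle? The saddle point shows lengths of 1.20 Å for H1-O8 and 1.32 Å for C1-H1. In the product, the new bond shows an H1-O8 separation of 0.98 Å at the path's product end. The N5-O8 bond is drawn single on both sides. How long is it in each structure? The optimised structures have N5-O8 at 1.26 Å at the start of the path, an N5-O8 distance of 1.33 Å in the transition structure and an N5-O8 distance of 1.36 Å in the path's last minimum.

Now the energies: numbers mean gas-phase free energy (Grimme's treatment of low modes, 298 K, 1 atm), measured from the partners' complex. Behind structures and energies stands OrbMol v2 (a neural network potential). The potential imitates ωB97M-V with def2-TZVPD. A small network taught on related steps at the potential's target DFT level corrected each electronic energy. How high is the climb to the transition state? The step has a barrier that comes to 24.8 kcal/mol. And where does the step come out? The balance is an energy change of 17.2 kcal/mol, between the two end minima, where the products lie together as one complex. The barrier counts from one arrangement and conformer of the partners, and a lower one may exist. The correction enters the electronic energy only, and the thermal terms are the potential's own.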